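The reactant `CC(C)[C:1]#[N+:9][C-:4](C)[CH:3]=[C:6](C)[CH3:7]` carries an isopropyl group on C1, and C1 is triply bonded to N9, which bears the formal positive charge. N9 is joined to C4, which holds a methyl group and bears the formal negative charge. C4 is joined to C3, and C3 is double-bonded to C6. C6 holds a methyl group and also the methyl carbon C7, and H7 is one of the hydrogens on C7.

The step as drawn is `CC(C)[C:1]#[N+:9][C-:4](C)[CH:3]=[C:6](C)[CH3:7]>>CC(C)/[CH:1]=[N:9]/[C:4](C)=[CH:3]\[C:6](C)=[CH2:7]`.

As drawn, from left to right, this step is a [1,6] shift of hydrogen from a methyl group, cis to the dipole on the far carbon of the vinyl group, to the nitrile carbon of a C-vinyl nitrile ylide, giving a 2-azatriene.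

Two bonds to H7 change: H7-C7 breaks and H7-C1 forms. In the drawn structures C7-C6 rises to a double bond, C3-C4 rises to a double bond and C6-C3 drops to a single bond. The product `[CH2:7]=[C:6](C)/[CH:3]=[C:4](C)\[N:9]=[CH:1]\C(C)C` has no formal charges. C1 carries the former H7 and the isopropyl group and is double-bonded to N9, N9 is singly bonded to C4, and C7 has become a methylene end.

Three things stay open: where the transition state lies, how high it stands, and where the product end lies in energy. For the energies that come next, here the level is B3LYP-D3(BJ)/def2-SVP in the gas phase, energies are told in electronic energy and a barrier is measured from the minimum at the reactant end of the path, save where something else is named. For the bonds, bond orders are Wiberg bond orders in the IAO basis. The path has a single stage.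

The atoms to watch on the climb are H7, C7 and C1. 27% of the way along the stretch of the path in which the bonds change, the electronic energy at B3LYP-D3(BJ)/def2-SVP in the gas phase lies 6.0 kcal/mol above the minimum at the reactant end of the path; H7-C1 measures 1.90 Å (bond order 0.09), H7-C7 measures 1.12 Å (0.85).

Where does the transition state lie? The transition state is reached at 62% of the stretch of the path in which the bonds change.

How far have the two bonds to H7 changed by then? The two forming and breaking bonds have made 44% of their change in bond order at the transition state, on average: by that measure (under 40% early, over 60% late) it is central; where it lies on the way, in per cent of the stretch, is another measure.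

How high does the transition state stand? The calculation finds a barrier that comes to 10.8 kcal/mol above the minimum at the reactant end of the path, in electronic energy at B3LYP-D3(BJ)/def2-SVP in the gas phase. Beside it stands a barrier that comes to 14.0 kcal/mol above the minimum at the reactant end of the path, in electronic energy at ωB97M-V/def2-TZVP//B3LYP-D3(BJ)/def2-SVP in the gas phase.

At the transition state the atoms to look at are again H7, C7 and C1. 62% of the way along the stretch of the path in which the bonds change, the electronic energy at B3LYP-D3(BJ)/def2-SVP in the gas phase lies 10.8 kcal/mol above the minimum at the reactant end of the path; H7-C1 measures 1.42 Å (bond order 0.40), H7-C7 measures 1.31 Å (0.52).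

From the point at 62% of that stretch the energy has 30.1 kcal/mol yet to fall to the minimum at the product end of the path. For the whole step, the calculation gives a reaction energy of -19.3 kcal/mol between the minima at the two ends of the path, in electronic energy at B3LYP-D3(BJ)/def2-SVP in the gas phase.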